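`C/[N+:1]([O-:4])=[CH:6]/c1cccs1.C1C[CH:3]=[CH:5]1`

Start with the ring of five atoms in which the bonds change: C6, N1 and O4 from one partner, C3 and C5 from the other. Keep those five in view throughout. Here is the reaction as drawn: `C/[N+:1]([O-:4])=[CH:6]/c1cccs1.C1C[CH:3]=[CH:5]1>>C[N:1]1[O:4][C@@H:3]2CC[C@@H:5]2[C@@H:6]1c1cccs1`. As drawn, from left to right, this step is a 1,3-dipolar cycloaddition of a nitrone to an alkene.

Read the structures with me. In `C/[N+:1]([O-:4])=[CH:6]/c1cccs1`, N1 carries a methyl group, a formal positive charge and a double bond to C6, and O4 carries the formal negative charge. C6 holds one hydrogen and the thiophene ring. In `C1C[CH:3]=[CH:5]1`, C3 and C5 are joined by the double bond of a four-membered ring, and the other two ring atoms are methylene groups. What has to happen? Two bonds form, C6-C5 and O4-C3. C6-N1 drops to a single bond. C5-C3 drops to a single bond too. Look at `C[N:1]1[O:4][C@@H:3]2CC[C@@H:5]2[C@@H:6]1c1cccs1` and you see N1, O4, C3, C5 and C6 closed into a new ring that shares C5-C3 with the four-membered ring, with the thiophene ring still on C6 and the methyl group still on N1. The transition state we follow is exo.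

Two things stay open for now, and each has its answer on the way: where the transition state lies, and whether the two new bonds change together or one after the other.

Two conventions for what comes next. Bond orders are Wiberg bond orders in the IAO basis. Unless something else is named, an energy here is an electronic energy at B3LYP-D3(BJ)/def2-SVP in the gas phase and a barrier is counted from the complex of the two partners.

Now put your eye on the gaps between C6 and C5 and between O4 and C3. 3% of the way along the stretch of the path in which the bonds change, the electronic energy at B3LYP-D3(BJ)/def2-SVP in the gas phase lies 7.2 kcal/mol above the complex of the two partners; C6-C5 measures 2.71 Å (bond order 0.05), O4-C3 measures 2.49 Å (0.07).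

Where does the transition state lie, then? 48% of the stretch of the path in which the bonds change lies before the transition state. How high does it stand? The calculation gives a barrier that comes to 18.2 kcal/mol in electronic energy above the complex of the two partners at B3LYP-D3(BJ)/def2-SVP in the gas phase. Next to it stands a barrier that comes to 20.8 kcal/mol in electronic energy above the complex of the two partners at ωB97M-V/def2-TZVP//B3LYP-D3(BJ)/def2-SVP in the gas phase.

How far have the bond changes come by that point? Judged by how far the bond changes have come at the transition state, 39% on average (under 40% early, over 60% late), the transition state is early; the per cent of the stretch says where it lies on the way, which is another measure. And at the transition state itself, which of the two new bonds has come further? At the transition state, O4-C3 and C6-C5 are about equally far along. Do C6-C5 and O4-C3 change together or one after the other? Along the path C6-C5 and O4-C3 change together. C6-C5 reaches half of its change at 55% of the stretch of the path in which the bonds change, and O4-C3 reaches half of its change at 56% of that stretch. The path runs in one stage.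

Look once more at the atom pairs C6 and C5, O4 and C3. 76% of the way along the stretch of the path in which the bonds change, the electronic energy at B3LYP-D3(BJ)/def2-SVP in the gas phase lies 5.9 kcal/mol above the complex of the two partners; C6-C5 measures 1.88 Å (bond order 0.75), O4-C3 measures 1.78 Å (0.71). At 76% of that stretch the path is not yet at its end: the energy there lies 25.6 kcal/mol above the minimum at the product end of the path. The step comes with a -19.7 kcal/mol reaction energy in electronic energy between the minima at the two ends of the path at B3LYP-D3(BJ)/def2-SVP in the gas phase.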